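A: Begin with what the forecaster could see. It had the drawn structures, `C=COCC(=C)C1OCCO1` going to `C=C(CCC=O)C1OCCO1`, the list of bonds that change, the method and the question. It had no energy, no length and no bond order from the calculation.

B: Then read the structures for me, with labels.

A: The labelled reaction is `C1COC([C:4]([CH2:5][O:7][CH:1]=[CH2:8])=[CH2:2])O1>>C1COC([C:4](=[CH2:5])[CH2:2][CH2:8][CH:1]=[O:7])O1`. O7 links two fragments. On one side O7 is bonded to C1, and C1 is doubly bonded to C8. On the other side O7 is bonded to C5, C5 to C4, and C4 is doubly bonded to C2. C4 also carries a five-membered ring with two oxygens.

B: And the changes as drawn?

A: C8-C2 forms. O7-C5 breaks. C1-O7 rises to a double bond, giving the aldehyde. C5-C4 rises to a double bond as well. C8-C1 drops to a single bond, and C4-C2 drops to a single bond.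

B: So the reacting atoms C8, C1, O7, C5, C4 and C2 close a ring of six atoms at the saddle point, and the shape given is a boat. How did the forecaster argue from there?

A: The forecaster pictured one cyclic reorganisation of those six atoms. It reasoned that the oxygen-bearing ring on C4 would neither help nor hurt the developing partial charges much. The barrier should therefore stay close to that of the unsubstituted parent. It thought that the boat shape would add a penalty on top of that.

B: And for the geometry?

A: The forecaster expected the forming distance to be longer than the breaking one. It judged that the transition state would be central.

B: Now the optimised saddle point. What is the forming contact?

A: The new carbon-carbon contact appears as C8-C2 at 2.37 Å at the transition state. For this distance, the forecast of 2.24 Å for C8-C2 was 0.13 Å too short, which counts as a hit.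

B: Where does that bond end up?

A: The path finishes with C8-C2 at 1.54 Å at the product end of the path.

B: And the carbon-oxygen bond that is given up?

A: It starts as O7-C5 at 1.42 Å at the reactant end of the path. The saddle point has O7-C5 at 1.94 Å at the transition state. The forecast of 1.92 Å for O7-C5 was 0.02 Å too short, which counts as a hit.

B: Lengths are one gauge. What do the bond orders say about how far each bond has come?

A: A word on definitions: bond orders are Wiberg bond orders in the IAO basis and charges are IAO charges, at B3LYP-D3(BJ)/def2-SVP. The two bonds show a bond order of 0.31 for C8-C2 at the transition state and a bond order of 0.42 for O7-C5.

B: As shares of the whole change?

A: C8-C2 has made 31% of its change in bond order, and O7-C5 has made 56% of its change in bond order.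

B: What about the four bonds that only shift their order?

A: Around O7 and C5 the calculation finds a bond order of 1.41 for C1-O7 and a bond order of 1.37 for C5-C4. The two former double bonds have a bond order of 1.51 for C8-C1 and a bond order of 1.51 for C4-C2.

B: Is there one figure for how evenly the forming and breaking bonds move?

A: Yes, a synchronicity of 0.72 at the transition state. Also, the path has a single stage.

B: Then where on the way from reactant to product does the saddle point lie?

A: On average the two forming and breaking bonds stand at 44% of their change in bond order at the transition state. As to its position, the blind forecast that the transition state would be central holds: the transition state is central.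

B: Do the charges on O7 move?

A: O7 carries a charge of -0.33 e on O7 at the reactant end of the path. The same atom then has a charge of -0.42 e on O7 at the transition state.

B: Energies at last. By which convention?

A: What follows is electronic energy at ωB97M-V/def2-TZVP on geometries from B3LYP-D3(BJ)/def2-SVP in the gas phase wherever nothing else is named, with each barrier counted from the reactant at its lowest located minimum.

B: What separates the two sides?

A: The computed structures yield a reaction energy in electronic energy between the separate, relaxed molecules of the two sides at ωB97M-V/def2-TZVP//B3LYP-D3(BJ)/def2-SVP in the gas phase that comes to -18.1 kcal/mol.

B: And the height of the boat saddle point?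

A: The climb comes out as a barrier in electronic energy above the reactant at its lowest located minimum at ωB97M-V/def2-TZVP//B3LYP-D3(BJ)/def2-SVP in the gas phase that comes to 36.6 kcal/mol. Against that number, the blind forecast of 33.0 kcal/mol for the barrier in electronic energy above the reactant at its lowest located minimum at ωB97M-V/def2-TZVP//B3LYP-D3(BJ)/def2-SVP in the gas phase was 3.6 kcal/mol too low.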